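Which bonds change between which atoms in `C[Si:1](C)(C)[N:6]1CC[C@@H](C(F)F)[C:7]1=[O:4]>>C[Si:1](C)(C)[O:4][C:7]1=[N:6]CC[C@H]1C(F)F`, and how high is its barrier?

The reactant is a five-membered lactam: its ring nitrogen bears a trimethylsilyl group, and the ring carbon next to its carbonyl carbon bears a difluoromethyl group and one hydrogen.

As drawn, from left to right, this step is a 1,3-shift of a silyl group from nitrogen to oxygen.

Four atoms take part in the change. Si1 is the silicon of the trimethylsilyl group; beside its three methyl groups, its one further neighbour in the reactant is N6. N6 is the ring nitrogen, and its three neighbours are Si1, C7 and a ring methylene carbon. C7 is the carbonyl carbon, joined to N6, to O4 by a double bond, and to the ring carbon that bears the difluoromethyl group. O4 is the carbonyl oxygen, and C7 is its one neighbour. Two methylene groups complete the ring, linking N6 to the carbon with the difluoromethyl group.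

Four bonds change among these atoms. Si1-N6 breaks and Si1-O4 forms in the same step. N6-C7 rises to a double bond, and C7-O4 drops to a single bond. The three methyl groups on silicon, the two methylene groups and the difluoromethyl group stand outside this list of bonds.

What is new in the product `C[Si:1](C)(C)[O:4][C:7]1=[N:6]CC[C@H]1C(F)F` is the trimethylsilyl group on O4 and the double bond between C7 and N6. C7 now bears the silyloxy oxygen, and N6 has two neighbours, C7 and a ring methylene carbon.

B3LYP-D3(BJ)/def2-SVP, gas phase, for energies, geometries and harmonic frequencies alike; in this class one molecule passes through the saddle point, and both barriers count from the reactant at its lowest located minimum.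

The energy that vibrations keep at absolute zero, the zero-point energy, differs between starting point and saddle point: that difference is added.

This reaction's barrier: 29.0 kcal/mol in electronic energy, 28.3 kcal/mol with zero-point energy; the correction is -0.7 kcal/mol.

Four in five of 104 counted reactions of the class show a correction from -0.8 kcal/mol to -0.3 kcal/mol, median -0.5 kcal/mol.

What to try on a further reaction of the class: take off 0.5 kcal/mol, allow a margin of 0.3 kcal/mol; at least four cases in five stayed inside that.

For this reaction the median correction gives 28.5 kcal/mol, the computed barrier 28.3 kcal/mol: a gap of 0.2 kcal/mol, inside the margin.

How often such an estimate holds was counted on some computed cases of the class; for further cases it may hold less often.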